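`C[C:1]1([C:2](=O)C(F)(F)F)[CH:9]=[CH:3][CH:4]=[CH:8]1>>C[C:1]1=[CH:8][CH:4]=[CH:3][C@@H:9]1[C:2](=O)C(F)(F)F`

`C[C:1]1([C:2](=O)c2ccc(Br)cc2)[CH:9]=[CH:3][CH:4]=[CH:8]1>>C[C:1]1=[CH:8][CH:4]=[CH:3][C@@H:9]1[C:2](=O)c1ccc(Br)cc1`

One class holds both reactions shown: taken from left to right as drawn, either one is a [1,5]-sigmatropic shift of an acyl group around a cyclopentadiene ring.

One change separates the two structures: the group on C2 is a trifluoromethyl group in the trifluoromethyl member and a 4-bromophenyl group in the 4-bromophenyl member. The rest of the drawing is common to both, and I write it once.

Left-hand side: a cyclopentadiene ring made of C1, C9, C3, C4 and C8. C1 is its saturated carbon, and it carries a methyl group and the carbonyl carbon C2. C9 is a hydrogen-bearing carbon of a ring double bond.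

Right-hand side: again a cyclopentadiene ring of those five carbons, but now C9 is the saturated carbon, carrying a hydrogen and C2. C1 is a ring carbon of a double bond, with the methyl group on it.

Bonds between the two sides: C2-C9 forms and C2-C1 breaks. Inside the ring, C1-C8 rises to a double bond, and so does C3-C4. C9-C3 drops to a single bond, and so does C4-C8.

Where the changed group sits: on both sides it is bonded directly to C2, and C2 is itself an atom whose bonds change. It is an end of C2-C1 on the left-hand side and an end of C2-C9 on the right-hand side. That puts the group one bond from C2 and two bonds from C1 on the left, and two bonds from C9 on the right. In the 4-bromophenyl member, the bromine stands para to C2 on the six-membered ring.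

Reaction energies are ranked with their signs, the more negative being the lower, and not ranked at 1.0 kcal/mol or less apart; structures are not part of the comparison: reactants and products are the gas-phase ones in both media; the level B3LYP-D3(BJ)/def2-SVP and electronic energy are common to the four reaction energies; for both members the reaction energy is taken between the reactant and the product, each at its lowest located minimum, right-hand side less left-hand side.

In the gas phase, -3.2 kcal/mol is computed as the reaction energy of the trifluoromethyl member, -4.9 kcal/mol as that of the 4-bromophenyl member: a difference of 1.7 kcal/mol, and the 4-bromophenyl member lies lower.

In a conductor-like polarizable continuum model of acetonitrile the reaction energy of the trifluoromethyl member is -3.4 kcal/mol and that of the 4-bromophenyl member -5.2 kcal/mol: a difference of 1.8 kcal/mol, and the 4-bromophenyl member lies lower.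

The difference, the 4-bromophenyl member's reaction energy less the trifluoromethyl member's, is what a formal exchange would cost or give: the 4-bromophenyl member's reaction forwards together with the trifluoromethyl member's backwards.

The step from the gas phase to the conductor-like model of acetonitrile changes the reaction energy of the trifluoromethyl member by -0.2 kcal/mol and that of the 4-bromophenyl member by -0.3 kcal/mol; that takes the difference from -1.7 kcal/mol to -1.8 kcal/mol: a change of 0.1 kcal/mol.

Within the class (126 counted pairs from 121 reactions), one reaction energy shifts by 0.3 kcal/mol and a pair's difference by 0.2 kcal/mol (median sizes); in eight pairs out of ten the difference changes by 0.6 kcal/mol at most; ranking is possible in the gas phase for 60 pairs: in the conductor-like model of acetonitrile the ranking comes out the same in 53, opposite in none, too close to call in 7; this pair was itself counted.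

If the pair is a new one of this class, the difference in the conductor-like model of acetonitrile can be put equal to the one in the gas phase, a rule that is off by 0.6 kcal/mol or less eight times out of ten; the ranking is kept in 53 of 60 ranked pairs; single reaction energies are shifted more, but less than twice as much: 0.3 kcal/mol against 0.2 kcal/mol in the median; agreement between the two settings is counted; the accuracy of the continuum model is a separate matter.

This pair's own difference changes by 0.1 kcal/mol between the two settings, within the rule's 0.6 kcal/mol; and the 4-bromophenyl member keeps the lower reaction energy from the gas phase to the conductor-like model of acetonitrile.

How often such an estimate holds was counted on some computed cases of the class; for further cases it may hold less often.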